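I start from the drawing: `CO[C:1](=[O:2])[N-:4][N+:9]#[C:8]c1ccc(C(F)(F)F)cc1>>CO[c:1]1[o:2][c:8](-c2ccc(C(F)(F)F)cc2)[n:9][n:4]1`. C8 carries an aryl ring, and that ring bears a trifluoromethyl group. N9 stands between C8 and N4. N9 has the formal positive charge and N4 the formal negative one. N4 is bonded to C1. C1 holds the methoxy group and the carbonyl oxygen O2.

As drawn, from left to right, this step is a ring closure of an N-acyl nitrile imine to a 1,3,4-oxadiazole. The ring closes through the carbonyl oxygen of the alkoxycarbonyl group on nitrogen, not through that group's alkoxy oxygen.

Now I count the changes. The ring in the product has five atoms. One bond forms: C8-O2. No bond breaks as drawn. C8-N9 drops to a double bond. C1-O2 drops to a single bond. N4-C1 gains double-bond character. That is my list, and I move on.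

Three questions are open. How far apart are C8 and O2 at the saddle point? How far has each bond moved there? What happens to the charges on the two atoms that join?

I take the distance first. The optimised saddle point has C8-O2 at 2.24 Å at the transition state. The path ends with C8-O2 at 1.38 Å at the product end of the path.

Next come the bonds. Bond orders are Wiberg bond orders in the IAO basis and charges are IAO charges, at B3LYP-D3(BJ)/def2-SVP. C8-O2 stands at 19% of its change in bond order at the transition state, with a bond order of 0.23 for C8-O2. The three neighbouring bonds stand at a bond order of 1.17 for N4-C1, a bond order of 1.56 for C1-O2 and a bond order of 2.17 for C8-N9. This is an early transition state.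

Now the charges, each atom beside itself. For C8 I have C8 with a charge of 0.10 e at the reactant end of the path, then C8 with a charge of 0.20 e at the transition state. For O2 I have O2 with a charge of -0.49 e at the reactant end of the path, then O2 with a charge of -0.47 e at the transition state.

Does anything stop between the two ends? The path has a single stage.

So I turn to energy. The setting, unless another is named: free energy (low modes after Grimme, 1 M), ωB97X-D/def2-TZVP//B3LYP-D3(BJ)/def2-SVP, the gas phase; a barrier is measured from the reactant at its lowest located minimum. How high is the pass? The calculation gives a barrier of 9.0 kcal/mol above the reactant at its lowest located minimum, in free energy (low modes after Grimme, 1 M) at ωB97X-D/def2-TZVP//B3LYP-D3(BJ)/def2-SVP in the gas phase.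

What does a solvent continuum do to that climb? I take the polar case first. At B3LYP-D3(BJ)/def2-SVP, in electronic energy, the SMD (solvation model based on density) continuum model of acetonitrile in place of the gas phase raises the barrier, counted from the reactant at its lowest located minimum, by 3.0 kcal/mol. Then the case of toluene. At B3LYP-D3(BJ)/def2-SVP, in electronic energy, the SMD (solvation model based on density) continuum model of toluene in place of the gas phase raises the barrier, counted from the reactant at its lowest located minimum, by 1.8 kcal/mol.

One question remains: where does the step end? The closed ring comes out with a -28.3 kcal/mol reaction energy between the reactant and the product, each at its lowest located minimum, in free energy (low modes after Grimme, 1 M) at ωB97X-D/def2-TZVP//B3LYP-D3(BJ)/def2-SVP in the gas phase.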